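Let us start where the forecaster started, with nothing on the board but the two drawn molecules. The forecaster thought of the aldehyde group as pulling down the empty orbital of the alkene. It reasoned that the filled orbital of the azide would therefore do the talking with that empty orbital. The forecaster pictured the heaviest lobe of the alkene on the carbon away from the carbonyl group, and it pictured the heaviest lobe of the azide on the nitrogen that carries the methyl group. The contact between those two atoms should then be the tighter one at the saddle point, and the other contact was expected to stay longer. On the energy, the forecaster argued that the azide would have to bend and the alkene to pyramidalise before bonding repays anything. It thought that the aldehyde group would help only a little here. The forecaster concluded that both new contacts should still stand well off their final lengths, and that the saddle point should sit on the reactant side of the path.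

Now we put names on the board: partner A is `C[N:7]=[N+:4]=[N-:5]`, which bears N4, N5 and N7, and partner B is `C/[CH:1]=[CH:9]/C=O`, which bears C1 and C9. As drawn, N7-C1 forms and N5-C9 forms, and a triazoline ring of five atoms closes.

We turn to the geometry of the saddle point and take the contact at the methyl-bearing nitrogen. The optimised structure has N7-C1 measuring 2.00 Å at the transition state. On this distance, the forecast of 2.10 Å for N7-C1 was 0.10 Å too long, which counts as a hit. Next we look at the contact of the terminal nitrogen, and there we find N5-C9 measuring 2.31 Å. The forecast of 2.30 Å for N5-C9 was 0.01 Å too short, which counts as a hit.

How far has the bonding come at that point? A word on terms as we go on: by bond order is meant the Wiberg bond order in the IAO basis, by charge the IAO charge, at B3LYP-D3(BJ)/def2-SVP. In the calculation, N7-C1 has covered 42% of the way to its product bond order at the transition state, and N5-C9 has covered 29% of the way to its product bond order. Across the pair, the two forming bonds have made 36% of their change in bond order on average. As to where the saddle point sits on the path, the blind forecast that the transition state would be early holds: this is an early transition state.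

What does it cost to bring each molecule into shape? For the energies we fix a convention: what follows is electronic energy at ωB97M-V/def2-TZVP on geometries from B3LYP-D3(BJ)/def2-SVP in the gas phase wherever nothing else is named, with each barrier counted from the complex of the two partners. On the bending of the two molecules, the electronic distortion energy of partner A at B3LYP-D3(BJ)/def2-SVP in the gas phase, 19.3 kcal/mol, is larger than that of partner B, 9.4 kcal/mol. Set against that cost stands an electronic interaction energy of -18.1 kcal/mol between the two distorted partners at the transition state at B3LYP-D3(BJ)/def2-SVP in the gas phase.

That leaves the climb itself, and how it depends on the functional. We write the whole row on the board: keeping the structures of the saddle point and of the minima on both sides as B3LYP-D3(BJ)/def2-SVP gave them, the barrier in electronic energy above the complex of the two partners in the gas phase is 17.3 kcal/mol at B3LYP-D3(BJ)/def2-SVP, 19.1 kcal/mol at B3LYP-D3(BJ)/def2-TZVP, 17.4 kcal/mol at PBE0-D3(BJ)/def2-TZVP, 22.1 kcal/mol at ωB97X-D/def2-TZVP and 20.2 kcal/mol at ωB97M-V/def2-TZVP. For the height of the climb, the blind forecast of 18.5 kcal/mol for the barrier in electronic energy above the complex of the two partners at ωB97M-V/def2-TZVP//B3LYP-D3(BJ)/def2-SVP in the gas phase was 1.7 kcal/mol too low, which counts as a hit.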